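Look at the reactant, `[H]/[N:6]=[C:4](/[C:2](N)=[C:8](C)C)[NH:3]C`, and read off what sits around the reacting atoms. C4 is an amidine carbon: it carries the imine nitrogen N6, the methylamino nitrogen N3, and a bond to C2. C2 bears an amino group and is drawn with a double bond to C8, and C8 carries two methyl groups. Now look at the product, `C[C:8](C)([C:2](N)=[C:4]=[NH:6])[NH:3]C`. The methylamino group has moved. N3-C8 forms, N3-C4 breaks, C2-C8 drops to a single bond, and C4-C2 rises to a double bond, so that C2, C4 and N6 stand in a row of cumulated double bonds. Which atoms make up the ring at the transition state? N3, C4, C2 and C8, a ring of four atoms.

What would you expect from these drawings alone? A forecaster who saw only the structures expected the step to cost the reactant its conjugation and to end on a carbon with four substituents. The forecaster reasoned that a step so costly in energy should have a late transition state. The forecaster judged a four-membered array to be an unfavourable way to shift a group, and it reasoned that the lone pair on N3 and the amino group on C2 could ease this only in part, so that the barrier should be large. On the sequence, the forecaster argued that N3 could reach C8 only once the old bond to C4 had stretched, so that breaking should come before making. The forecaster thought that a single transition state with nothing in between would mean a path in one stage.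

Now walk along the computed path. Two conventions come before the numbers. For the energies, the level is B3LYP-D3(BJ)/def2-SVP in the gas phase and the energies are given in electronic energy, unless something else is named; a barrier is counted from the minimum at the reactant end of the path. For the bonds, bond orders are Wiberg bond orders in the IAO basis.

Where does the top of the path lie, and where does N3 stand there between its two carbons? In the calculation, at 40% of the stretch of the path in which the bonds change the electronic energy at B3LYP-D3(BJ)/def2-SVP in the gas phase is 66.7 kcal/mol above the minimum at the reactant end of the path, with N3-C8 at 1.89 Å (bond order 0.55), N3-C4 at 1.52 Å (0.86). Keep both lengths and both bond orders in mind, and note that at the transition state, N3-C8 is further along than N3-C4. On the position of the saddle point: the blind forecast that the transition state would be late does not hold: judged by how far the bond changes have come, the transition state is central.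

How high is that top? The path's own level yields a barrier in electronic energy above the minimum at the reactant end of the path at B3LYP-D3(BJ)/def2-SVP in the gas phase that comes to 66.7 kcal/mol. A single-point energy on the same geometries gives a barrier in electronic energy above the minimum at the reactant end of the path at ωB97M-V/def2-TZVP//B3LYP-D3(BJ)/def2-SVP in the gas phase that comes to 65.6 kcal/mol. As to the height, the blind forecast of 50.0 kcal/mol for the barrier in electronic energy above the minimum at the reactant end of the path at B3LYP-D3(BJ)/def2-SVP in the gas phase came out 16.7 kcal/mol too low.

Move on past the top and watch the old bond, N3-C4. What does N3 look like further down the product side? The optimised path shows that at 75% of the stretch of the path in which the bonds change the electronic energy at B3LYP-D3(BJ)/def2-SVP in the gas phase is 55.1 kcal/mol above the minimum at the reactant end of the path, with N3-C8 at 1.53 Å (bond order 0.90), N3-C4 at 1.79 Å (0.49).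

You can pin each bond to one place on the path. For the new bond, N3-C8 is half changed at 39% of the stretch of the path in which the bonds change. For the old bond, N3-C4 is half changed at 70% of that stretch. The blind forecast that N3-C4 would change before N3-C8 along the path does not hold: along the path N3-C4 lags behind N3-C8.

One question is left: how many stages does the path have? Regarding its shape, the forecast that the path would run in one stage does not hold: the path runs in two stages through a single transition state, with no minimum between them.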